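Question: follow the reaction `CC[C:5]#[N+:9][CH2-:7].Fc1cc(F)cc(C[C:8]#[CH:2])c1>>CC[C:5]1=[N:9][CH2:7][CH:2]=[C:8]1Cc1cc(F)cc(F)c1` along its path, and state where its transition state lies and how high its barrier is.

Answer: In `CC[C:5]#[N+:9][CH2-:7]` an ethyl group sits on C5, and N9 is bonded to both C5 and C7. The formal positive charge stands on N9 and the formal negative charge on C7, a methylene end with two hydrogens. In `Fc1cc(F)cc(C[C:8]#[CH:2])c1` the triple bond C8-C2 ends in C2, which bears one hydrogen, while C8 bears a methylene group that links it to a phenyl ring with two fluorine atoms. As drawn, from left to right, this step is a 1,3-dipolar cycloaddition of a nitrile ylide to an alkyne.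

Two bonds form as drawn: C5-C8 and C7-C2. C2 and C8 are the two carbons of the alkyne, and C5 and C7 are the two carbons bonded to N9, so each new bond runs from one partner to the other. C5 and C7 are both bonded to N9, so the new bonds close a ring through N9. The drawn product `CC[C:5]1=[N:9][CH2:7][CH:2]=[C:8]1Cc1cc(F)cc(F)c1` holds a five-membered ring with one nitrogen atom, and it carries no formal charges. There C8-C2 is drawn as a double bond, and C5-N9 has likewise dropped from a triple to a double bond. The ethyl group is still on C5, the methylene link to the phenyl ring is still on C8, and C2 still bears its hydrogen.

For the numbers that come next, unless something else is named, an energy here is an electronic energy at B3LYP-D3(BJ)/def2-SVP in the gas phase and a barrier is counted from the complex of the two partners. The bond orders are of Wiberg's kind, in the IAO basis.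

Take the atoms that the new bonds join, C5 with C8 and C7 with C2: 2% into the stretch of the path in which the bonds change, the electronic energy at B3LYP-D3(BJ)/def2-SVP in the gas phase stands at 7.4 kcal/mol above the complex of the two partners; C5-C8 is 2.71 Å long (bond order 0.06), C7-C2 is 2.84 Å long (0.06).

Where does the transition state lie? 28% of the stretch of the path in which the bonds change lies before the transition state. How far have the bond changes come there? Judged by how far the bond changes have come at the transition state, 20% on average (under 40% early, over 60% late), the transition state is early; the per cent of the stretch says where it lies on the way, which is another measure. How high is the barrier? On the path itself the calculation has a barrier that comes to 11.2 kcal/mol in electronic energy above the complex of the two partners at B3LYP-D3(BJ)/def2-SVP in the gas phase. Beside it stands a barrier that comes to 12.0 kcal/mol in electronic energy above the complex of the two partners at ωB97M-V/def2-TZVP//B3LYP-D3(BJ)/def2-SVP in the gas phase. Along the path the bonds change in one stage.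

Past the transition state, the bonds to read are again C5-C8 and C7-C2: 98% into the stretch of the path in which the bonds change, the electronic energy at B3LYP-D3(BJ)/def2-SVP in the gas phase stands at 68.8 kcal/mol below the complex of the two partners; C5-C8 is 1.68 Å long (bond order 0.96), C7-C2 is 1.55 Å long (1.00). The path goes on beyond the point at 98% of that stretch: the energy there is still 17.6 kcal/mol above the minimum at the product end of the path. The calculation finds a reaction energy of -86.4 kcal/mol in electronic energy between the minima at the two ends of the path at B3LYP-D3(BJ)/def2-SVP in the gas phase.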